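`F[C:2]F.C[C:4]1=[CH:7]CCCC1=O>>C[C@@:4]12C(=O)CCC[C@@H:7]1[C:2]2(F)F`

`F[C:2]F.CO[C:4]1=[CH:7]CCCC1=O>>CO[C@:4]12C(=O)CCC[C@H:7]1[C:2]2(F)F`

As drawn, from left to right, either reaction is an addition of a singlet carbene to an alkene (cyclopropanation).

One group separates the two drawings: C4 carries a methyl group in the methyl member and a methoxy group, bound through its oxygen, in the methoxy member. Everything else is shared. The first reactant in both is a carbene whose carbon, C2, holds two fluorine atoms and has no other bond. The second is a six-membered ring ketone with one carbon-carbon double bond in the ring, C4-C7. C4 is bonded directly to the carbonyl carbon, and C7 carries one hydrogen and is bonded to the first of the three methylene groups that complete the ring. Two bonds form, C2-C4 and C2-C7. No bond breaks as drawn, and C4-C7 drops to a single bond. The changed group stands on a reacting atom: C4 gains a bond to C2 and keeps its methyl or methoxy group. Each product is a bicyclic ketone, with a three-membered ring of C2, C4 and C7 fused to the six-membered ring along C4-C7, and two fluorine atoms on C2.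

The kind of energy and the medium stay the same throughout: electronic energy, in the gas phase; which barrier is the lower is said only for gaps over 1.0 kcal/mol; the zero of both barriers is the separated molecules; both levels use one set of geometries, optimised at B3LYP-D3(BJ)/def2-SVP.

For the methyl member the barrier at M06-2X/def2-TZVP is 7.4 kcal/mol, for the methoxy member it is 6.1 kcal/mol, a gap of 1.3 kcal/mol with the methoxy member as the lower.

At ωB97M-V/def2-TZVP the barrier is 9.4 kcal/mol for the methyl member and 8.0 kcal/mol for the methoxy member; the gap is 1.4 kcal/mol, and the lower barrier is the methoxy member's.

The methyl member's barrier moves by +2.0 kcal/mol from M06-2X/def2-TZVP to ωB97M-V/def2-TZVP, the methoxy member's by +1.9 kcal/mol; the gap, the methoxy member's barrier less the methyl member's, goes from -1.3 kcal/mol to -1.4 kcal/mol: a move of 0.1 kcal/mol.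

Across 104 counted pairs of 75 reactions in this class, a barrier's move has a median size of 2.3 kcal/mol, a gap's move one of 0.1 kcal/mol, and eight of ten gaps move by no more than 0.2 kcal/mol; 74 of the pairs have a gap that is called at M06-2X/def2-TZVP: at ωB97M-V/def2-TZVP the order is kept in 69 of these, turned round in none and too close to call in 5; the count takes in this pair too.

For a further pair of this class, take the gap at M06-2X/def2-TZVP as the estimate of the gap at ωB97M-V/def2-TZVP, usually to within 0.2 kcal/mol; against a gap's 0.1 kcal/mol, a barrier's own median move is 2.3 kcal/mol: twice as much or more; the 0.2 kcal/mol comes from the spread of the gaps' moves and says nothing of the error of either level.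

Worked on this pair: a move of 0.1 kcal/mol, within the allowance of 0.2 kcal/mol; the methoxy member has the lower barrier at M06-2X/def2-TZVP and at ωB97M-V/def2-TZVP alike: the order holds.

How often such an estimate holds was counted on some computed cases of the class; for further cases it may hold less often.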